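`COC(=O)[C:8](C#N)=[N+:9]=[N-:5].O=C[CH:6]=[CH2:2]`

Two bonds have to be made here: C8-C6 forms, and N5-C2 forms. No bond of either partner is broken outright. The partners are `COC(=O)[C:8](C#N)=[N+:9]=[N-:5]`, a diazo compound whose carbon C8 carries a methyl ester group and a cyano group, and `O=C[CH:6]=[CH2:2]`, where the alkene C6-C2 carries an aldehyde group on C6. The product is `COC(=O)[C@:8]1(C#N)[N:9]=[N:5][CH2:2][C@@H:6]1C=O`. In it the bond C8-N9 drops to a single bond, and the bond C6-C2 drops to a single bond as well. C8 ends up as a ring carbon with four different neighbours, next to C6, which keeps its aldehyde group and its hydrogen. The methylene end C2 is joined to the terminal nitrogen N5.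

At the saddle point the reacting atoms C8, N9, N5, C2 and C6 form a ring of five atoms.

What does a chemist want from a calculation on this step? How high is the climb from the two free molecules to that saddle point, and how does the answer depend on the level that is named with it? For the convention: energies are given in electronic energy at B3LYP-D3(BJ)/def2-SVP in the gas phase, unless something else is named, and a barrier is counted from the separated molecules. All structures were optimised at that level, and every other level is a single point on them.

For the geometry's own level the result is a barrier of 13.8 kcal/mol in electronic energy above the separated molecules at B3LYP-D3(BJ)/def2-SVP in the gas phase. The product side of the same calculation shows a reaction energy in electronic energy between the separate, relaxed molecules of the two sides at B3LYP-D3(BJ)/def2-SVP in the gas phase that comes to -18.9 kcal/mol.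

Now the same functional name with the other basis set. Here comes a barrier of 18.5 kcal/mol in electronic energy above the separated molecules at B3LYP-D3(BJ)/def2-TZVP//B3LYP-D3(BJ)/def2-SVP in the gas phase. Against the starting level, in electronic energy in the gas phase, the change from B3LYP-D3(BJ)/def2-SVP to B3LYP-D3(BJ)/def2-TZVP//B3LYP-D3(BJ)/def2-SVP raises the barrier, counted from the separated molecules, by 4.7 kcal/mol.

Next in line is a level with another functional name, and it yields a barrier of 18.7 kcal/mol in electronic energy above the separated molecules at M06-2X/6-311+G(d,p)//B3LYP-D3(BJ)/def2-SVP in the gas phase. In electronic energy in the gas phase, the change from B3LYP-D3(BJ)/def2-SVP to M06-2X/6-311+G(d,p)//B3LYP-D3(BJ)/def2-SVP raises the barrier, counted from the separated molecules, by 4.9 kcal/mol.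

The remaining pair shares a third functional name. With the basis set of the geometry one finds a barrier of 18.1 kcal/mol in electronic energy above the separated molecules at ωB97X-D/def2-SVP//B3LYP-D3(BJ)/def2-SVP in the gas phase, and in electronic energy in the gas phase, the change from B3LYP-D3(BJ)/def2-SVP to ωB97X-D/def2-SVP//B3LYP-D3(BJ)/def2-SVP raises the barrier, counted from the separated molecules, by 4.4 kcal/mol. Its partner level has a barrier of 20.4 kcal/mol in electronic energy above the separated molecules at ωB97X-D/6-311+G(d,p)//B3LYP-D3(BJ)/def2-SVP in the gas phase. In electronic energy in the gas phase, the change from B3LYP-D3(BJ)/def2-SVP to ωB97X-D/6-311+G(d,p)//B3LYP-D3(BJ)/def2-SVP raises the barrier, counted from the separated molecules, by 6.6 kcal/mol.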